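Study notes on one change in a pair. The drawn partners first: the alkyne `C#Cc1ccoc1` is common to both members, and the other partner is `COC(=O)CC#[N+][S-]` in the (methoxycarbonyl)methyl member and `CCCC#[N+][S-]` in the propyl member. The labelled step for the (methoxycarbonyl)methyl member is `COC(=O)C[C:6]#[N+:1][S-:7].c1cc([C:2]#[CH:8])co1>>COC(=O)C[c:6]1[n:1][s:7][c:2](-c2ccoc2)[cH:8]1`. C6 is the carbon of the dipole, S7 its terminal sulfur and N1 the nitrogen between them. C2 is the alkyne carbon that bears the furan ring, and C8 is the terminal alkyne carbon with its hydrogen. Two bonds form: C6-C8 and S7-C2. The product has a five-membered ring with one nitrogen and one sulfur in it. The one change sits on C6, an atom that gains a bond: C6 carries either a methylene bearing the ester group or a plain propyl chain. The ester carbonyl stands one saturated carbon away from C6.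

The forecaster reasoned that this saturated carbon would insulate C6 from the ester group and leave an inductive effect. It reasoned that the furan ring would make the alkyne mildly electron-rich. The reaction should then lean on the accepting orbital of the dipole. The forecaster expected the ester group to pull density from C6 and to lower that orbital. The propyl chain should work slightly the other way as a weak donor. The forecaster pictured the ester carbonyl turning toward the hydrogen on C8 for a weak electrostatic contact that the propyl chain could not offer. The forecaster concluded that the (methoxycarbonyl)methyl member would have the lower barrier, and that the methylene would keep the margin small.

The level is ωB97M-V/def2-TZVP//B3LYP-D3(BJ)/def2-SVP in the gas phase and the energies are given in electronic energy, unless something else is named; a barrier is counted from the separated molecules. The blind forecast that the (methoxycarbonyl)methyl member would have the lower barrier holds: the barrier in electronic energy above the separated molecules at ωB97M-V/def2-TZVP//B3LYP-D3(BJ)/def2-SVP in the gas phase for the (methoxycarbonyl)methyl member, 10.6 kcal/mol, is lower than that for the propyl member, 12.0 kcal/mol. As to the size, the blind forecast of 1.3 kcal/mol for the gap by which the (methoxycarbonyl)methyl member would lie below the other, both barriers taken in electronic energy above the separated molecules at ωB97M-V/def2-TZVP//B3LYP-D3(BJ)/def2-SVP in the gas phase, came out 0.1 kcal/mol too small, which counts as a hit. Member against member, the barrier in electronic energy above the separated molecules at ωB97M-V/def2-TZVP//B3LYP-D3(BJ)/def2-SVP in the gas phase of the propyl member lies 1.4 kcal/mol above that of the (methoxycarbonyl)methyl member.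

Now the transition states. The charges are IAO charges and the bond orders are of Wiberg's kind, in the IAO basis, at B3LYP-D3(BJ)/def2-SVP. The group stands on C6, and the new bond there is C6-C8; the other new bond is S7-C2. How far have these two come in each member, and what charge sits on C6, S7, C8 and C2? The transition state is early in both members. Member by member, the two members are about the same in the mean share of their change in bond order that the two forming bonds have made, the charge on C6, the charge on S7, the charge on C8, the charge on C2 and the synchronicity, all at the transition state.

Next, the product side, with the ring closed. The reaction energy in electronic energy between the separate, relaxed molecules of the two sides at ωB97M-V/def2-TZVP//B3LYP-D3(BJ)/def2-SVP in the gas phase for the (methoxycarbonyl)methyl member, -88.9 kcal/mol, is lower than that for the propyl member, -84.5 kcal/mol.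

One more look at the two barriers: the barrier in electronic energy above the separated molecules at B3LYP-D3(BJ)/def2-SVP in the gas phase for the propyl member, 6.8 kcal/mol, is higher than that for the (methoxycarbonyl)methyl member, 5.2 kcal/mol.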